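The trifluoromethyl member: `O=[N+]([O-])[C@@H]1[C@@H](C(F)(F)F)[C@@H:5]2[CH:3]=[N:4][C@H:9]1[N:7]=[N:2]2>>O=[N+]([O-])[C@@H]1[C@@H](C(F)(F)F)[CH:5]=[CH:3][N:4]=[CH:9]1.[N:2]#[N:7]`

The isopropyl member: `CC(C)[C@H]1[C@H]([N+](=O)[O-])[C@H:9]2[N:7]=[N:2][C@@H:5]1[CH:3]=[N:4]2>>CC(C)[C@H]1[C@H]([N+](=O)[O-])[CH:9]=[N:4][CH:3]=[CH:5]1.[N:2]#[N:7]`

One class holds both reactions shown: taken from left to right as drawn, either one is a retro-Diels-Alder loss of dinitrogen from the bridged adduct of an azine and an alkene or allene.

The one change between the two structures is the group on a single ring carbon: trifluoromethyl in the trifluoromethyl member, isopropyl in the isopropyl member. Left-hand side, both members: one bicyclic molecule with C5 and C9 as bridgeheads. Three bridges of two atoms each join them: N2 and N7, doubly bonded to each other; C3 and N4, also doubly bonded; and two saturated carbons, one carrying the nitro group, the other carrying the changed group. Right-hand side, both members: two molecules. One is dinitrogen, made of N2 and N7. The other is a six-membered ring of C5, C3, N4, C9 and the two saturated carbons.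

Gone on the right-hand side are C5-N2 and N7-C9, the two bonds that break. C5-C3 rises to a double bond, C9-N4 rises to a double bond, and N2-N7 rises to a triple bond. N4-C3 drops to a single bond.

Now the changed group. In both members its carbon is bonded to C5 on the left-hand side, which places the group next to an atom whose bonds change. The nitro-bearing carbon stands between the group's carbon and C9. On the right-hand side the group's carbon is bonded to C5 as well, and C5 is now one end of the C5-C3 double bond.

The four reaction energies are electronic energies, computed for the gas phase; reactants and products keep the structures optimised at B3LYP-D3(BJ)/def2-SVP, at whichever level their energy is computed; lower means more negative or less positive, and a lower member is named only where the two differ by more than 1.0 kcal/mol; a reaction energy is, for both members, the difference between the separate, relaxed molecules of the two sides, left-hand side subtracted from right-hand side.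

For the reaction energy at B3LYP/def2-SVP the calculation returns -38.1 kcal/mol for the trifluoromethyl member and -35.9 kcal/mol for the isopropyl member; the trifluoromethyl member's reaction energy is the lower of the two, by 2.2 kcal/mol.

Taken at B3LYP-D3(BJ)/def2-SVP, the reaction energy is -32.5 kcal/mol in the trifluoromethyl member's case and -30.7 kcal/mol in the isopropyl member's: a difference of 1.8 kcal/mol, and the trifluoromethyl member lies lower.

On paper, the isopropyl member's reaction forwards and the trifluoromethyl member's backwards add up to an exchange, whose energy is the isopropyl member's reaction energy less the trifluoromethyl member's.

The shifts from B3LYP/def2-SVP to B3LYP-D3(BJ)/def2-SVP are +5.6 kcal/mol (the trifluoromethyl member) and +5.2 kcal/mol (the isopropyl member); the difference between the two changes by 0.4 kcal/mol, from +2.2 kcal/mol to +1.8 kcal/mol.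

The count for this class covers 416 pairs built from 385 reactions: a pair's difference changes by a median of 0.3 kcal/mol, against 5.3 kcal/mol for a reaction energy alone, both as sizes; in eight pairs out of ten the change is 0.6 kcal/mol or less; a lower member is named at B3LYP/def2-SVP in 199 pairs; at B3LYP-D3(BJ)/def2-SVP that member stays lower in 170, gives way in none, and the call is too close in 29; this pair was itself counted for the class.

For one more pair from the class, the difference at B3LYP/def2-SVP serves as the estimate at B3LYP-D3(BJ)/def2-SVP, to within 0.6 kcal/mol eight times out of ten; of the 199 ranked pairs the ranking survives in 170; a difference changes by 0.3 kcal/mol in the median, a reaction energy on its own shifts by 5.3 kcal/mol: at least twice as much; what is measured is the change of level, not the error of either level.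

In this pair the difference changes by 0.4 kcal/mol, within the rule's 0.6 kcal/mol; at B3LYP/def2-SVP as at B3LYP-D3(BJ)/def2-SVP, the lower reaction energy belongs to the trifluoromethyl member.

How often such an estimate holds was counted on some computed cases of the class; for further cases it may hold less often.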